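Start with what is on the drawing. The first partner, `[CH2:7]=[S+:6][O-:1]`, is a chain of three atoms: a methylene end, C7, doubly bonded to S6, and S6 singly bonded to O1. S6 carries a formal plus charge and O1 a formal minus charge. The second partner, `CC(=O)[C:3]#[CH:8]`, is a terminal alkyne. C8 carries its hydrogen and nothing else, while C3 carries an acetyl group, with the carbonyl carbon of that group bonded straight to the triple bond.

The product, `CC(=O)[C:3]1=[CH:8][O:1][S:6][CH2:7]1`, tells us which ends meet. C7 is joined to C3 and O1 is joined to C8, so a ring of five atoms closes: C3, C8, O1, S6 and C7. The alkyne has two different carbons, so the way round is worth noting: the methylene end goes to the carbon with the acetyl group, and the oxygen goes to the carbon with the hydrogen. The acetyl group stays on C3 in the ring, and S6 stands between O1 and C7.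

Two bonds form, C7-C3 and O1-C8. C7-S6 drops to a single bond. C3-C8 drops to a double bond.

Anyone planning to make this ring has two plain questions at this stage. Where along the path does the transition state lie? And do the two new bonds change together, or one after the other?

Some housekeeping comes before the path: energies are given in electronic energy at B3LYP-D3(BJ)/def2-SVP in the gas phase, unless something else is named, and a barrier is counted from the complex of the two partners. Likewise, the bond orders are of Wiberg's kind, in the IAO basis and the charges are IAO charges.

The atoms to watch are the two pairs that end up bonded, C7 with C3 and O1 with C8. At 1% of the stretch of the path in which the bonds change the electronic energy at B3LYP-D3(BJ)/def2-SVP in the gas phase is 7.2 kcal/mol above the complex of the two partners, with C7-C3 at 2.74 Å (bond order 0.05), O1-C8 at 2.40 Å (0.08).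

The next thing to look for is the top of the climb. The transition state comes at 35% of the stretch of the path in which the bonds change, and judged by how far the bond changes have come, the transition state is early. The molecule at that spot is the one to inspect, and at 35% of the stretch of the path in which the bonds change the electronic energy at B3LYP-D3(BJ)/def2-SVP in the gas phase is 16.6 kcal/mol above the complex of the two partners, with C7-C3 at 2.30 Å (bond order 0.29), O1-C8 at 2.01 Å (0.37).

How high is that top, counted in the terms a synthetic chemist cares about? The calculation finds a barrier in electronic energy above the complex of the two partners at B3LYP-D3(BJ)/def2-SVP in the gas phase that comes to 16.6 kcal/mol. Right beside it stands a barrier in electronic energy above the complex of the two partners at ωB97M-V/def2-TZVP//B3LYP-D3(BJ)/def2-SVP in the gas phase that comes to 23.3 kcal/mol.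

Now the second question. Which of the two new bonds has come further at the top? At the transition state, O1-C8 and C7-C3 are about equally far along. Tracing each bond along the path, C7-C3 is half changed at 47% of the stretch of the path in which the bonds change, and O1-C8 is half changed at 47% of that stretch.

Is there any resting point on the way to the ring, a place where a chemist could hope to catch something? The path has a single stage.

That leaves the product end of the path, with the ring closed and the acetyl group still in its place. This is the spot to check the two new bonds of the ring, and at 99% of the stretch of the path in which the bonds change the electronic energy at B3LYP-D3(BJ)/def2-SVP in the gas phase is 47.8 kcal/mol below the complex of the two partners, with C7-C3 at 1.53 Å (bond order 0.98), O1-C8 at 1.37 Å (1.07).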